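The carbamoyl member: `CC(=O)[N-:2][N+:8](C)=[CH2:1].NC(=O)[CH:7]=[CH2:4]>>CC(=O)[N:2]1[N:8](C)[CH2:1][CH2:4][C@H:7]1C(N)=O`

The methoxy member: `CC(=O)[N-:2][N+:8](C)=[CH2:1].CO[CH:7]=[CH2:4]>>CO[C@H:7]1[N:2](C(C)=O)[N:8](C)[CH2:1][CH2:4]1`

The two reactions shown share their class: either one, taken from left to right as drawn, is a 1,3-dipolar cycloaddition of an azomethine imine to an alkene.

The single change between the two structures is the group on C7: a carbamoyl group in the carbamoyl member, a methoxy group in the methoxy member. The left-hand side of each reaction holds two molecules. One, shared by both members, is an azomethine imine, a three-atom chain from the methylene carbon C1 through N8, which carries a methyl group and a formal positive charge, to N2, which carries an acetyl group and a formal negative charge. The other is an alkene, its terminal methylene carbon C4 doubly bonded to C7. The right-hand side of each reaction holds one uncharged molecule, with a saturated five-membered ring of N2, N8, C1, C4 and C7. Two bonds form, C1-C4 and N2-C7. C1-N8 drops to a single bond, and C4-C7 drops to a single bond; no pair of atoms loses its connection. The varied group stands directly on an atom whose bonds change, on both sides of the reaction: on the left-hand side C7 is an alkene carbon, and on the right-hand side C7 is a ring carbon bonded to N2 and C4.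

Only the medium changes; the reaction energies stay electronic and at B3LYP-D3(BJ)/def2-SVP; two reaction energies within 1.0 kcal/mol of each other are too close to call; otherwise the more negative one is named as the lower; the same structures, those optimised in the gas phase, are used in both media; right-hand side less left-hand side, taken between the separate, relaxed molecules of the two sides: that is either member's reaction energy.

The carbamoyl member's reaction energy in the gas phase amounts to -55.3 kcal/mol, the methoxy member's to -49.2 kcal/mol, so that the carbamoyl member lies 6.1 kcal/mol lower.

Taken in a conductor-like polarizable continuum model of acetonitrile, the reaction energy is -47.7 kcal/mol in the carbamoyl member's case and -45.1 kcal/mol in the methoxy member's, so that the carbamoyl member lies 2.6 kcal/mol lower.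

The difference, the methoxy member's reaction energy less the carbamoyl member's, is what a formal exchange would cost or give: the methoxy member's reaction forwards together with the carbamoyl member's backwards.

The carbamoyl member's reaction energy shifts by +7.6 kcal/mol between the gas phase and the conductor-like model of acetonitrile; the methoxy member's shifts by +4.1 kcal/mol; with its sign, the difference is +6.1 kcal/mol before and +2.6 kcal/mol after the change, 3.5 kcal/mol apart.

For 113 pairs from 146 reactions of the class, the median sizes are 4.2 kcal/mol for the shift of a reaction energy and 1.0 kcal/mol for the change of a difference; in eight pairs out of ten the change stays at 1.7 kcal/mol or less; for the 82 pairs that can be ranked in the gas phase, the ranking in the conductor-like model of acetonitrile is the same in 71, reversed in 1 and too close to call in 10; this pair is part of that count.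

If a further pair from the class is to be judged, the difference in the conductor-like model of acetonitrile can be put equal to the one in the gas phase, a rule that is off by 1.7 kcal/mol or less eight times out of ten; the lower member stays the lower in 71 of 82 pairs that can be ranked; for a single reaction energy the median shift is 4.2 kcal/mol, two times the difference's 1.0 kcal/mol or more; agreement between the two settings is counted; the accuracy of the continuum model is a separate matter.

Carried over unchanged, this pair's difference would be off by 3.5 kcal/mol, outside the 1.7 kcal/mol allowed; the carbamoyl member stays the lower member, in the gas phase and in the conductor-like model of acetonitrile.

How often such an estimate holds was counted on some computed cases of the class; for further cases it may hold less often.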